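Look at the two structures as drawn before you think about any energy. The hydrogen member is `N/[N:8]=[C:3](\N)[C:1](=[O:9])[NH2:7]` and the methyl member is `C[NH:7][C:1](=[O:9])/[C:3](N)=[N:8]/N`. In each, the carbonyl carbon C1 carries the oxygen O9 and the amide nitrogen N7, and it is joined to C3, which bears an amino group and is doubly bonded to N8. N8 in turn carries an amino group. What has to happen? In each member the bond from C1 to N7 breaks, and the N7-N8 bond forms. The reacting atoms N7, C1, C3 and N8 make a ring of four atoms at the transition state, and the product of the hydrogen member is `NC(=C=O)N(N)N`.

Where does the one change sit? It sits on N7 itself, the atom that gives up one bond and takes on another: a hydrogen there in one case, a methyl group in the other.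

The forecaster reasoned that N7 would act as the nucleophile, pushing its lone pair toward N8. It thought that a methyl group should raise that lone pair and should support a developing electron deficit on the migrating nitrogen. The forecaster judged that the opposing effects of the methyl group would weigh less. It therefore expected the methyl member to have the lower barrier, by a small but clear margin.

A word on conventions: unless something else is named, an energy here is an electronic energy at ωB97M-V/def2-TZVP on geometries from B3LYP-D3(BJ)/def2-SVP in the gas phase, and a barrier is counted from the minimum at the reactant end of the path. On the order of the two barriers, the blind forecast that the methyl member would have the lower barrier holds: the barrier in electronic energy above the minimum at the reactant end of the path at ωB97M-V/def2-TZVP//B3LYP-D3(BJ)/def2-SVP in the gas phase for the hydrogen member, 91.8 kcal/mol, is higher than that for the methyl member, 87.4 kcal/mol. The blind forecast of 2.0 kcal/mol for the gap by which the methyl member would lie below the other, both barriers taken in electronic energy above the minimum at the reactant end of the path at ωB97M-V/def2-TZVP//B3LYP-D3(BJ)/def2-SVP in the gas phase, came out 2.4 kcal/mol too small. Stated from one member to the other, the barrier in electronic energy above the minimum at the reactant end of the path at ωB97M-V/def2-TZVP//B3LYP-D3(BJ)/def2-SVP in the gas phase of the methyl member lies 4.4 kcal/mol below that of the hydrogen member.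

Now go into the two transition states, and note that the bond orders are of Wiberg's kind, in the IAO basis and the charges are IAO charges, at B3LYP-D3(BJ)/def2-SVP. How far has the new bond come? In the calculation, the share of its change in bond order that N7-N8 has made at the transition state of the hydrogen member, 65%, and that at the transition state of the methyl member, 64%, are about the same. For the bond that is given up, the share of its change in bond order that C1-N7 has made at the transition state of the hydrogen member, 44%, and the share of its change in bond order that N7-C1 has made at the transition state of the methyl member, 42%, are about the same. As to position along the path, the transition state is central in both members.

What charge sits on the migrating nitrogen? The computed answer is that the charge on N7 at the transition state of the hydrogen member, -0.32 e, is more negative than that at the transition state of the methyl member, -0.16 e. At the carbon it departs from, the charge on C1 at the transition state of the hydrogen member, 0.31 e, and that at the transition state of the methyl member, 0.30 e, are about the same, and at the nitrogen that receives it, the charge on N8 at the transition state of the hydrogen member, -0.07 e, and that at the transition state of the methyl member, -0.08 e, are about the same.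

Where does the step end? At the product side, the reaction energy in electronic energy between the minima at the two ends of the path at ωB97M-V/def2-TZVP//B3LYP-D3(BJ)/def2-SVP in the gas phase for the hydrogen member, 74.0 kcal/mol, and that for the methyl member, 73.2 kcal/mol, are about the same.

You can also see both barriers at the level of the geometries. The hydrogen member shows a barrier for the hydrogen member of 90.6 kcal/mol in electronic energy above the minimum at the reactant end of the path at B3LYP-D3(BJ)/def2-SVP in the gas phase. The methyl member shows a barrier for the methyl member of 86.9 kcal/mol in electronic energy above the minimum at the reactant end of the path at B3LYP-D3(BJ)/def2-SVP in the gas phase.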